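Take a look with me at the step on the board today: `NC(=O)[C:9](=[CH2:8])/[CH:4]=[CH:6]\[CH:5]=[CH:7]/[CH3:10]>>NC(=O)/[C:9]([CH3:8])=[CH:4]/[CH:6]=[CH:5]\[CH:7]=[CH2:10]`.

What catches your eye? The forecaster thought of a conjugated triene with a hydrogen set to travel from one end of it to the other.

Now read the chain with me, atom by atom. C10 is a methyl carbon at one end and C8 is a methylene carbon at the other. Between them run C7, C5, C6, C4 and C9, and the amide group hangs on C9. As drawn, from left to right, this step is a [1,7]-sigmatropic hydrogen shift.

What changes, as drawn? The H10-C10 bond breaks and the H10-C8 bond forms. C9-C8 drops to a single bond and C4-C9 rises to a double bond. C6-C4 drops to a single bond and C5-C6 rises to a double bond. C7-C5 drops to a single bond and C10-C7 rises to a double bond.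

How high should the climb be, if all you have are the structures? The forecaster reasoned that the long conjugated path should stabilise a delocalised transition state. It expected the amide group on C9 to change the barrier only slightly. It reasoned that the amide would stabilise the transition state a little by accepting electron density. The forecaster judged the product somewhat more stable than the reactant since a trisubstituted alkene bearing a methyl group would replace the methylene end. The forecaster concluded that the step should be mildly exothermic. The transition state should then sit near the middle, with the breaking bond a little shorter than the forming one. From all this it would commit to a figure for the barrier and a length for each of the two bonds to H10, and it would call the transition state central.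

Now you can turn to the calculation. What does the saddle point look like? The calculation locates a structure with a single imaginary frequency of 1389i cm-1. The path has a single stage.

Take the bond that breaks. The optimised structures have H10-C10 at 1.10 Å at the reactant end of the path and H10-C10 at 1.36 Å at the transition state. The forecast of 1.40 Å for H10-C10 came out 0.04 Å too long, which counts as a hit.

And the bond that forms? Here the optimised structures have H10-C8 at 1.11 Å at the product end of the path and H10-C8 at 1.36 Å at the transition state. The forecast of 1.44 Å for H10-C8 came out 0.08 Å too long, which counts as a hit. H10-C8 at the transition state, 1.36 Å, and H10-C10, 1.36 Å, are about the same.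

How far along are these two bonds? Charges are IAO charges and bond orders are Wiberg bond orders in the IAO basis, at B3LYP-D3(BJ)/def2-SVP. The two bonds to the travelling hydrogen stand with H10-C8 with a bond order of 0.45 at the transition state and H10-C10 with a bond order of 0.46. H10-C8 has made 49% of its change in bond order, and H10-C10 has made 52% of its change in bond order. On average the two forming and breaking bonds stand at 50% of their change in bond order. The blind forecast that the transition state would be central holds: the transition state is central.

And the carbon chain? Walking along it from C8, you meet C9-C8 with a bond order of 1.34 at the transition state, C4-C9 with a bond order of 1.39 and C6-C4 with a bond order of 1.44. Then come C5-C6 with a bond order of 1.39, C7-C5 with a bond order of 1.47 and C10-C7 with a bond order of 1.35.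

What does all of this cost? The level is B3LYP-D3(BJ)/def2-TZVP//B3LYP-D3(BJ)/def2-SVP in the gas phase and the energies are given in electronic energy, unless something else is named; a barrier is counted from the minimum at the reactant end of the path. For the step as a whole, the calculation has a reaction energy of -0.2 kcal/mol in electronic energy between the minima at the two ends of the path at B3LYP-D3(BJ)/def2-TZVP//B3LYP-D3(BJ)/def2-SVP in the gas phase.

What does a continuum around the molecule do to the climb? Going from the gas phase to the SMD (solvation model based on density) continuum model of acetonitrile at B3LYP-D3(BJ)/def2-SVP, in electronic energy, moves the barrier, counted from the reactant at its lowest located minimum, by 0.4 kcal/mol, which counts as about the same. Going from the gas phase to the SMD (solvation model based on density) continuum model of toluene at B3LYP-D3(BJ)/def2-SVP, in electronic energy, moves the barrier, counted from the reactant at its lowest located minimum, by 0.2 kcal/mol, which counts as about the same.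

That leaves the height itself, which you can now read across the methods. Keeping the structures of the saddle point and of the minima on both sides as B3LYP-D3(BJ)/def2-SVP gave them, the barrier in electronic energy above the minimum at the reactant end of the path in the gas phase is 15.7 kcal/mol at B3LYP-D3(BJ)/def2-SVP, 16.7 kcal/mol at B3LYP/6-31G(d), 14.1 kcal/mol at PBE0-D3(BJ)/def2-SVP, 15.0 kcal/mol at PBE0-D3(BJ)/def2-TZVP and 17.1 kcal/mol at B3LYP-D3(BJ)/def2-TZVP. The blind forecast of 22.0 kcal/mol for the barrier in electronic energy above the minimum at the reactant end of the path at B3LYP-D3(BJ)/def2-TZVP//B3LYP-D3(BJ)/def2-SVP in the gas phase came out 4.9 kcal/mol too high.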